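How far along its path does the saddle point lie for this step: `O=[c:9]1[o:3][n:2][c:5](-[c:8]2ccc(-c3ccco3)cc2)[o:1]1>>O=[C:9]=[O:3].c1coc(-c2cc[c:8]([N:2]=[C:5]=[O:1])cc2)c1`?

Start with the bonds that have to be made and broken. C8-N2 forms, while C8-C5, N2-O3 and C9-O1 break. That makes one new bond and three broken ones, and two further bonds, C5-O1 and O3-C9, change their order. The reactant is `O=c1onc(-c2ccc(-c3ccco3)cc2)o1`, and the products are `O=C=O` and `O=C=Nc1ccc(-c2ccco2)cc1`.

The step drawn here, read from left to right, is a loss of carbon dioxide from a dioxazolone to an isocyanate (the Lossen type).

Let us walk round the reactant's ring with the labels in hand. It is a five-membered ring made of C9, O3, N2, C5 and O1. C9 is a carbonyl carbon: it carries an exocyclic oxygen, which has no label, and it is bonded to both ring oxygens, O3 and O1. O3 is bonded to N2. N2 carries no substituent of its own and is joined to C5 by a double bond. C5 stands between N2 and O1 and carries the one aryl group of the molecule, attached through C8. C8 belongs to a benzene ring, and the ring carbons beside C8 bear only hydrogen. Opposite C8, at the para position of that benzene ring, stands a furan ring, attached through a carbon next to its oxygen.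

Now take the changes atom by atom. N2-O3 breaks and C9-O1 breaks, and with that the five-membered ring is gone. C9 keeps O3 and the exocyclic oxygen, O3-C9 rises to a double bond, and this fragment is the carbon dioxide on the right of the arrow. The other fragment holds N2, C5 and O1. C5-O1 rises to a double bond. The carbon-nitrogen double bond between N2 and C5 is drawn on both sides of the arrow. C8 leaves C5, and C8-N2 forms in the same step, which places the aryl group on nitrogen. The chain on the right reads C8, N2, C5, O1, with C5 bonded to N2 and O1 alone. The benzene ring and the furan ring are drawn alike on both sides of the arrow.

How far a bond has come means the share that it has made of its change in Wiberg bond order between the path's two ends; energies are electronic, at B3LYP-D3(BJ)/def2-SVP, in the gas phase, counted from the minimum at the reactant end of the path. The step has a barrier of 41.8 kcal/mol and a reaction energy of -45.1 kcal/mol. The saddle point has C8-N2 at 2.13 Å (bond order 0.19), C8-C5 at 1.52 Å (bond order 0.85), N2-O3 at 1.96 Å (bond order 0.34) and C9-O1 at 2.02 Å (bond order 0.26). On the mean the four forming and breaking bonds have come 44% of their way at the saddle point; the 65 steps of its class computed alike show a median of 45%, eight of ten between 44% and 46%: this step lies at the lower edge of that span, within a point of its end. Up to a reaction energy of -46.0 kcal/mol, their median, these steps make up the more downhill half, with saddle points at a median of 45%; the other half at 46%: within a point of each other: in this class the two halves do not part; this step is of the less downhill half. The 87 classes computed alike, cut in three by their median reaction energies: in the most downhill third (-107.9 kcal/mol to -31.5 kcal/mol) the classes' saddle points lie at a median of 27%, in the middle third at 39%, in the third at the uphill end (-9.5 kcal/mol to +39.7 kcal/mol) at 51%; this step's class, at -46.0 kcal/mol, is of the first third; for related steps textbooks know this direction, the more downhill the earlier the saddle point, as the Hammond postulate. On a next step of this step's class allow for one point to either side of the class's median: eight of ten or more of its steps lie within that.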